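`C[C:7]1=[CH:1]C[CH:8]=[CH:5]1.C[CH:6]=[O:9]`

What stays fixed has to be settled before anything else. In both reactions the diene is `C[C:7]1=[CH:1]C[CH:8]=[CH:5]1`, a five-membered ring with a methyl group on C7, and its partner is an aldehyde that offers C6 and O9. In both, C8-C6 forms and C1-O9 forms, while C6-O9, C1-C7 and C5-C8 drop to single bonds and C5-C7 rises to a double bond. The reacting atoms make a ring of six atoms at the transition state, endo in each case. The methyl member reads `C[C:7]1=[CH:1]C[CH:8]=[CH:5]1.C[CH:6]=[O:9]>>C[C:7]1=[CH:5][C@@H:8]2C[C@H:1]1[O:9][C@@H:6]2C`.

What is changed? Only the group on C6: methyl in `C[CH:6]=[O:9]`, trifluoromethyl in `[O:9]=[CH:6]C(F)(F)F`. It sits directly on an atom that gains a bond, and one atom away from O9.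

What does that do to the height of the barrier, to the two new bonds, and to the end of the step? A convention is needed before any energy is named: unless something else is named, an energy here is an electronic energy at ωB97M-V/def2-TZVP on geometries from B3LYP-D3(BJ)/def2-SVP in the gas phase, and a barrier is counted from the separated molecules. With that in place, going from the methyl member to the trifluoromethyl member lowers the barrier in electronic energy above the separated molecules at ωB97M-V/def2-TZVP//B3LYP-D3(BJ)/def2-SVP in the gas phase by 11.9 kcal/mol, from 21.9 kcal/mol to 10.0 kcal/mol.

The group stands on C6. The bond to ask about now is C8-C6. The optimised structures have C8-C6 at 1.98 Å at the transition state of the methyl member, and C8-C6 at 1.95 Å at the transition state of the trifluoromethyl member.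

The other new bond ends at O9, the neighbour of C6. How long is it in each member? In the calculation, C1-O9 at the transition state of the methyl member, 2.06 Å, is shorter than that bond at the transition state of the trifluoromethyl member, 2.17 Å.

Lengths alone do not say how far a bond has changed, and a measure is needed: the bond orders are of Wiberg's kind, in the IAO basis, at B3LYP-D3(BJ)/def2-SVP. On that measure, at the transition state of the trifluoromethyl member, C8-C6 is further along than C1-O9. How far have the two new bonds come on average? Set side by side, the mean share of their change in bond order that the two forming bonds have made at the transition state of the methyl member, 45%, and that at the transition state of the trifluoromethyl member, 41%, are about the same. As for where the saddle point lies on the path, the transition state is central in both members. How evenly do the bonds change? Computed for both, the synchronicity at the transition state of the trifluoromethyl member, 0.74, is smaller than that at the transition state of the methyl member, 0.83.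

Where does the step end? For the products, the reaction energy in electronic energy between the separate, relaxed molecules of the two sides at ωB97M-V/def2-TZVP//B3LYP-D3(BJ)/def2-SVP in the gas phase for the trifluoromethyl member, -21.2 kcal/mol, is lower than that for the methyl member, -11.7 kcal/mol.

Does the difference hang on the level used for the energy? On the geometries' own level, the barrier in electronic energy above the separated molecules at B3LYP-D3(BJ)/def2-SVP in the gas phase for the methyl member, 18.1 kcal/mol, is higher than that for the trifluoromethyl member, 5.5 kcal/mol.

Which distance at the transition state goes with the barrier in this pair?

In this pair the lower barrier in electronic energy above the separated molecules at ωB97M-V/def2-TZVP//B3LYP-D3(BJ)/def2-SVP in the gas phase goes with the longer C1-O9 distance at the transition state.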